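The forecaster's first thought on seeing the structures was that this would be a four-centre exchange. Let me put those structures in front of you. One reactant is `[H]/N=[C:3](/C)[O:2]C`, the other is `N[CH:1]=[O:6]`, and the product is the single molecule `[H]/N=[C:3](/C)[O:6][CH:1](N)[O:2]C`. Read the labels with me. In the reactants the methoxy oxygen O2 is bonded to C3, and C1 carries a double bond to O6. In the product O2 is bonded to C1, and O6 bridges C1 and C3. So O2-C1 forms, C3-O6 forms, and C3-O2 breaks. C1-O6 drops to a single bond. The reacting atoms C3, O2, C1 and O6 form a ring of four atoms at the transition state.

How high did the forecaster think the barrier would be? The forecaster reasoned that both oxygens would have to deliver their lone pairs inside so small a ring. It thought that such an exchange would have no special electronic help at the saddle point. The forecaster argued that the amino group on C1 would make O6 a better nucleophile but C1 a worse electrophile. It reasoned that the imine nitrogen would likewise make C3 a less willing electrophile. A costly step was therefore what the forecaster expected.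

Where would the saddle point lie between the two sides? The forecaster thought the product would give up the stabilisation of the amide and a strong double bond. It concluded that the transition state should therefore be late, and that both forming bonds should be fairly short there. For C3-O6 the forecaster pictured a good nucleophile meeting an electrophilic carbon, and it expected a somewhat shorter distance there than for O2-C1.

Bond orders (Wiberg, IAO basis) and IAO charges are ours, at B3LYP-D3(BJ)/def2-SVP on the geometries of the RGD1 data set. The saddle point and the energies are that set's own: electronic energies at B3LYP-D3/TZVP in the gas phase, each side as the set optimised it, each molecule on its own. The set assigned the saddle point to this reaction with a trained classifier, and it reports no path followed from it at a DFT level.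

Now look at the saddle point itself, one distance at a time. What separates the methoxy oxygen from its new carbon? The optimised structure has O2-C1 at 1.93 Å at the transition state. On that distance, the forecast of 1.95 Å for O2-C1 was 0.02 Å too long, which counts as a hit. And the carbonyl oxygen and the imidate carbon? There the geometry shows C3-O6 at 1.81 Å. The forecast of 1.85 Å for C3-O6 was 0.04 Å too long, which counts as a hit. Set side by side, C3-O6 at the transition state, 1.81 Å, is shorter than O2-C1, 1.93 Å. The breaking bond completes the ring, and here C3-O2 at the transition state, 1.89 Å, is longer than C3-O6, 1.81 Å.

Lengths are one measure; you also want to know how much bonding each contact holds. The bond orders show O2-C1 with a bond order of 0.34 at the transition state, C3-O6 with a bond order of 0.43 and C3-O2 with a bond order of 0.40. The former carbonyl appears as C1-O6 with a bond order of 1.30.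

How far has each bond come between the reactant picture and the product picture? For the two forming bonds, O2-C1 has made 35% of its change in bond order at the transition state, and C3-O6 has made 41% of its change in bond order. For the breaking bond, C3-O2 has made 63% of its change in bond order. You can read the comparison directly: C3-O2 is further along than O2-C1 at the transition state, and at the transition state, C3-O6 is less advanced than C3-O2. Averaged over the ring, the three forming and breaking bonds have made 46% of their change in bond order on average at the transition state. As for the look of the saddle point, the blind forecast that the transition state would be late does not hold: this is a central transition state.

That leaves the energies. What does the step cost or return between the two sides? The data set has a reaction energy of 5.4 kcal/mol. For the way back you find a 48.7 kcal/mol reverse barrier above the product. In the forward direction the calculation gives a barrier of 54.1 kcal/mol above the separate reactants. Against that figure, the blind forecast of 38.0 kcal/mol for the barrier was 16.1 kcal/mol too low.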